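`[H]/[N:1]=[CH:6]\O.C=[C:8]1C[CH:3]1[NH2:2]`

Reading the drawing for later: a hydroxyl group sits on C6 of the imine, an amino group sits on C3 of the three-membered ring, and C3 is bonded to C8, the ring carbon with the exocyclic methylene. The reaction as drawn: `[H]/[N:1]=[CH:6]\O.C=[C:8]1C[CH:3]1[NH2:2]>>[H]/[N:2]=[CH:3]\C[C:8](=C)[CH:6](O)[NH2:1]`. What changes in this step is this: a carbon-carbon bond forms, a hydrogen-nitrogen bond forms, a carbon-carbon bond breaks, a hydrogen-nitrogen bond breaks, a carbon-nitrogen single bond becomes a double bond and a carbon-nitrogen double bond becomes a single bond; the class of this step holds steps that start from two molecules, taken from a public data set and computed anew, that share one pattern of such changes with it. For the class it counts which bonds change and which of them share an atom, nothing else in the molecules; no member has more than 10 non-hydrogen atoms.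

Left-hand molecule: C6 is double-bonded to N1 and carries one hydrogen besides the hydroxyl group, and N1 has a single hydrogen of its own. Right-hand molecule: a three-membered carbocycle made of C3, C8 and one methylene carbon. C3 carries one hydrogen and the amino group, whose nitrogen N2 has two hydrogens, one of them H2. C8 has no hydrogen. The two molecules join at carbon: C6-C8 forms and C8-C3 breaks, so the three-membered ring opens. On the hydrogen side, N2-H2 breaks and N1-H2 forms. C3-N2 rises to a double bond and C6-N1 drops to a single bond. At the saddle point the reacting atoms form a ring of six atoms, made up of C6, C8, C3, N2, H2 and N1. The product is an open chain. C6 now bears C8, the hydroxyl group and an amino group built on N1 with the former H2 in it. C3 is a new imine carbon, bonded to N2, which bears one hydrogen, and to the former ring methylene.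

One level throughout, B3LYP-D3(BJ)/def2-SVP, geometries and harmonic frequencies included; 298.15 K, ideal gases at 1 atm each; in this class two molecules meet at the saddle point; each barrier is taken from the separated molecules. A Gibbs free energy of activation adds to the electronic barrier the changes in zero-point energy, thermal enthalpy and, times minus the temperature, entropy. This step's barrier goes from 37.0 kcal/mol in electronic energy to 46.9 kcal/mol in free energy: by +9.9 kcal/mol. The entropy term alone comes to +12.3 kcal/mol: at the saddle point two molecules move as one unit, and free motion has turned into vibration. In the 91 steps counted for this class the median correction is +10.5 kcal/mol, four in five from +8.4 kcal/mol to +11.7 kcal/mol; this step's correction lies inside that range. A margin of 2.1 kcal/mol around the electronic barrier plus 10.5 kcal/mol took in at least four in five of these steps: keep it for a further step. This step's own sum, 47.5 kcal/mol, misses the computed 46.9 kcal/mol by 0.6 kcal/mol: inside the margin. This step's electronic barrier is better taken from ωB97M-V/def2-TZVP, which on the same geometries gives 47.8 kcal/mol.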